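How high is the barrier of this sulfur step, and how far does the number differ from one level of theory to another?

Let us begin with the groups on the reacting atoms in `O=[S@:3](c1ccccc1)[O:8][CH2:6][C:1](Br)=[CH2:9]>>O=[S:3](c1ccccc1)([CH2:9][C:1](Br)=[CH2:6])=[O:8]`. On the left, S3 carries a phenyl ring and a doubly bonded oxygen, and its third neighbour is O8. O8 is joined to the methylene carbon C6, and C6 is joined to C1, which bears the bromine. C1 is double-bonded to the terminal methylene carbon C9. On the right, the phenyl ring still sits on S3 and the bromine still sits on C1, but S3 now holds two doubly bonded oxygens and is bonded directly to C9.

As drawn, from left to right, this step is a [2,3] rearrangement of an allyl sulfinate to an allyl sulfone.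

Now compare the two sides. C9-S3 forms and C6-O8 breaks. C1-C6 rises to a double bond, C9-C1 drops to a single bond, and O8-S3 rises to a double bond. The three-carbon chain was bonded to oxygen through C6 and ends up bonded to sulfur through C9. At the saddle point between the two sides, the reacting atoms S3, O8, C6, C1 and C9 form a ring of five atoms. That saddle point and the minima on both sides were optimised at B3LYP-D3(BJ)/def2-SVP in the gas phase. Every other level here is a single point on those structures.

Three questions stand open. How high is the saddle point above the reactant at each level? How does the energy of the product compare with that of the reactant? And how far does each single point lie from the geometry's own level?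

For what comes next, unless the sentence names something else, read every energy as electronic energy at B3LYP-D3(BJ)/def2-SVP in the gas phase and every barrier as measured from the reactant at its lowest located minimum. In the calculation, the step has a barrier of 37.0 kcal/mol above the reactant at its lowest located minimum, in electronic energy at B3LYP-D3(BJ)/def2-SVP in the gas phase. The first single point gives a barrier of 33.7 kcal/mol above the reactant at its lowest located minimum, in electronic energy at B3LYP/6-31G(d)//B3LYP-D3(BJ)/def2-SVP in the gas phase. The second brings a barrier of 39.0 kcal/mol above the reactant at its lowest located minimum, in electronic energy at M06-2X/def2-TZVP//B3LYP-D3(BJ)/def2-SVP in the gas phase. The third yields a barrier of 37.5 kcal/mol above the reactant at its lowest located minimum, in electronic energy at ωB97M-V/def2-TZVP//B3LYP-D3(BJ)/def2-SVP in the gas phase.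

Now the product, `C=C(Br)CS(=O)(=O)c1ccccc1`. On the optimised structures, the step has a reaction energy of 4.2 kcal/mol between the reactant and the product, each at its lowest located minimum, in electronic energy at B3LYP-D3(BJ)/def2-SVP in the gas phase. The first single point returns a reaction energy of 1.2 kcal/mol between the reactant and the product, each at its lowest located minimum, in electronic energy at B3LYP/6-31G(d)//B3LYP-D3(BJ)/def2-SVP in the gas phase. The second brings a reaction energy of -7.7 kcal/mol between the reactant and the product, each at its lowest located minimum, in electronic energy at M06-2X/def2-TZVP//B3LYP-D3(BJ)/def2-SVP in the gas phase. The third yields a reaction energy of -10.1 kcal/mol between the reactant and the product, each at its lowest located minimum, in electronic energy at ωB97M-V/def2-TZVP//B3LYP-D3(BJ)/def2-SVP in the gas phase.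

That leaves the barrier at each single point set against the geometry's own level, in the same order. For the first, in electronic energy in the gas phase, the change from B3LYP-D3(BJ)/def2-SVP to B3LYP/6-31G(d)//B3LYP-D3(BJ)/def2-SVP lowers the barrier, counted from the reactant at its lowest located minimum, by 3.3 kcal/mol. For the second, in electronic energy in the gas phase, the change from B3LYP-D3(BJ)/def2-SVP to M06-2X/def2-TZVP//B3LYP-D3(BJ)/def2-SVP raises the barrier, counted from the reactant at its lowest located minimum, by 2.0 kcal/mol. And for the third, in electronic energy in the gas phase, the change from B3LYP-D3(BJ)/def2-SVP to ωB97M-V/def2-TZVP//B3LYP-D3(BJ)/def2-SVP moves the barrier, counted from the reactant at its lowest located minimum, by 0.5 kcal/mol: the two values count as about the same.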